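`C[C:8](C)=[CH2:1].Clc1ccc([C:9](=[O:4])[O:5][OH:6])cc1>>C[C:8]1(C)[CH2:1][O:6]1.Clc1ccc([C:9]([OH:4])=[O:5])cc1`

`C[C:8]([N+](=O)[O-])=[CH2:1].Clc1ccc([C:9](=[O:4])[O:5][OH:6])cc1>>C[C@:8]1([N+](=O)[O-])[CH2:1][O:6]1.Clc1ccc([C:9]([OH:4])=[O:5])cc1`

One class holds both reactions shown: taken from left to right as drawn, either one is an epoxidation of an alkene by a peracid (the Prilezhaev reaction).

Same in both the methyl member and the nitro member: the left-hand side holds the peracid, a chlorophenyl ring carrying C9, with O4 double-bonded to C9, O5 on C9, O6 on O5 and H6 on O6, and the right-hand side holds the carboxylic acid that comes from it. The other left-hand molecule is an alkene with a methylene end, C1, double-bonded to C8, and C8 carries one methyl group in both members. The other right-hand molecule is an epoxide, a three-membered ring of two carbons and one oxygen.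

Bond changes, the same for both: C1-O6 forms and C8-O6 forms, closing the ring through O6. H6-O4 forms. O6-H6 breaks and O6-O5 breaks. C1-C8 drops to a single bond, O5-C9 rises to a double bond and C9-O4 drops to a single bond, so in the acid the former H6 sits on O4 and O5 is the carbonyl oxygen.

The one changed group is the other substituent on C8: a methyl group in the methyl member, a nitro group, attached through its nitrogen, in the nitro member. On the left-hand side it sits on the alkene carbon C8, on the right-hand side on the ring carbon C8: directly on an atom whose bonds change, in both members.

Reactants and products keep the structures optimised at B3LYP-D3(BJ)/def2-SVP, at whichever level their energy is computed; a reaction energy is, for both members, the difference between the separate, relaxed molecules of the two sides, left-hand side subtracted from right-hand side; lower means more negative or less positive, and a lower member is named only where the two differ by more than 1.0 kcal/mol; the reaction energies compared are electronic ones, for the gas phase.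

At B3LYP-D3(BJ)/def2-SVP, -50.0 kcal/mol is computed as the reaction energy of the methyl member, -48.2 kcal/mol as that of the nitro member: a difference of 1.8 kcal/mol, and the methyl member lies lower.

The methyl member's reaction energy at ωB97M-V/def2-TZVP amounts to -52.0 kcal/mol, the nitro member's to -50.4 kcal/mol: the methyl member is lower in reaction energy by 1.6 kcal/mol.

The difference, the nitro member's reaction energy less the methyl member's, is what a formal exchange would cost or give: the nitro member's reaction forwards together with the methyl member's backwards.

The methyl member's reaction energy shifts by -2.0 kcal/mol between B3LYP-D3(BJ)/def2-SVP and ωB97M-V/def2-TZVP; the nitro member's shifts by -2.2 kcal/mol; the difference reads +1.8 kcal/mol at B3LYP-D3(BJ)/def2-SVP and +1.6 kcal/mol at ωB97M-V/def2-TZVP and so changes by 0.2 kcal/mol.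

From 412 reactions of this class 570 pairs were formed and counted: the median shift of a reaction energy is 1.8 kcal/mol in size, the median change of a difference 0.2 kcal/mol; eight in ten differences change by 0.5 kcal/mol or less; a lower member is named at B3LYP-D3(BJ)/def2-SVP in 314 pairs; at ωB97M-V/def2-TZVP that member stays lower in 289, gives way in none, and the call is too close in 25; that count includes this pair.

If the pair is a new one of this class, take the difference as it stands at B3LYP-D3(BJ)/def2-SVP and use that value at ωB97M-V/def2-TZVP: eight pairs out of ten stay within 0.5 kcal/mol; in 289 of the 314 ranked pairs the lower member stays the same; the 0.2 kcal/mol of a difference compares with 1.8 kcal/mol for a reaction energy on its own: at least double; what is measured is the change of level, not the error of either level.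

The rule, applied to this pair, misses by 0.2 kcal/mol, within the 0.5 kcal/mol allowed; and the methyl member keeps the lower reaction energy from B3LYP-D3(BJ)/def2-SVP to ωB97M-V/def2-TZVP.

How often such an estimate holds was counted on some computed cases of the class; for further cases it may hold less often.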